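Which bonds have to be made and broken when this molecule gives off dihydrogen, `Fc1c(F)c(F)c([C:2]2=[CH:1][CH2:6][CH:5]=[CH:8][CH2:3]2)c(F)c1F>>Fc1c(F)c(F)c(-[c:2]2[cH:1][cH:6][cH:5][cH:8][cH:3]2)c(F)c1F.[H][H]`?

As drawn, from left to right, this step is a loss of dihydrogen from a cyclohexa-1,4-diene to an arene. One bond forms, H6-H3, and two bonds break, H6-C6 and C3-H3. H6 and H3 start on different carbons of the reactant and end up bonded to each other in the dihydrogen molecule. Let us place those two carbons on the ring. The reactant's carbocycle has six members, in the order C2, C1, C6, C5, C8, C3, and C3 closes back onto C2. C6 and C3 are its two saturated carbons, and they stand opposite each other across the ring. C6 holds H6 and one further hydrogen; C3 holds H3 and one further hydrogen. The neighbours of C6 are C1 and C5, each bearing one hydrogen. The neighbours of C3 are C8, bearing one hydrogen, and C2, which bears the pentafluorophenyl group, a benzene ring with fluorine on all five open positions. C1-C2 and C8-C5 are the double bonds of the reactant, and they become bonds of the arene ring in the product. C6-C1, C6-C5, C2-C3 and C3-C8, drawn single in the reactant, gain double-bond character. The organic product has the new arene ring joined through C2 to the pentafluorophenyl ring.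

The level is B3LYP-D3(BJ)/def2-SVP throughout, and the kind of energy is electronic; every structure stays as optimised in the gas phase; a solvent model changes the energy alone; as its zero a barrier has the reactant at its lowest located minimum. This step's barrier stands at 45.9 kcal/mol in the gas phase and at 45.7 kcal/mol in a conductor-like polarizable continuum model of acetonitrile; that makes a shift of -0.2 kcal/mol. Taking the 117 counted steps of the class together, the median shift of the barrier is -0.3 kcal/mol; eight of ten lie between -0.5 kcal/mol and -0.1 kcal/mol; this step is one of the counted; it lies within that span. With a further step of the class in view, the barrier in the gas phase less 0.3 kcal/mol serves as the estimate of the one in the conductor-like model of acetonitrile, in most cases within 0.2 kcal/mol, the farthest that the span runs from its median; what the margin covers is the shift's spread among the counted steps, not a model's error; at 0.2 kcal/mol the margin is over half of the median's 0.3 kcal/mol: the rule says which way the barrier shifts rather than how far. For the step at hand, 45.9 kcal/mol less 0.3 kcal/mol gives 45.6 kcal/mol, while the conductor-like model of acetonitrile gives 45.7 kcal/mol, so that 0.1 kcal/mol lies between the two, inside the margin; had nothing been taken off, 0.2 kcal/mol would lie between the two.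

How often such an estimate holds was counted on some computed cases of the class; for further cases it may hold less often.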